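Two molecules meet here, the diene `C1[CH:8]=[CH:9][CH:3]=[CH:4]1` and the dienophile `CC[CH:1]=[S:7]`, and they can meet in two ways, one named endo and the other exo. On the endo path the reaction as drawn is `C1[CH:8]=[CH:9][CH:3]=[CH:4]1.CC[CH:1]=[S:7]>>CC[C@@H:1]1[C@H:8]2C[C@H:4]([CH:3]=[CH:9]2)[S:7]1`. The exo path starts from the same pair of molecules and joins the same atoms. The endo path ends at `CC[C@H:1]1[S:7][C@H:4]2[CH:3]=[CH:9][C@@H:8]1C2` and the exo path at `CC[C@@H:1]1[S:7][C@H:4]2[CH:3]=[CH:9][C@@H:8]1C2`. The two drawings part at C1, the carbon that carries the ethyl group, and every atom has the same neighbours in both. The fork, then, lies in the name of the path and the configuration at C1, and the bonds are shared.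

Which bonds change on the way? The ring of the diene holds five carbons: C8, C9, C3, C4 and a methylene carbon that links C8 to C4. The dienophile has a double bond between C1 and S7, and C1 also bears the ethyl group. On either path C8-C1 forms and C4-S7 forms. C8-C9 drops to a single bond, C3-C4 drops to a single bond, and C1-S7 drops to a single bond. C9-C3 rises to a double bond. The product holds a six-membered ring of C1, C8, C9, C3, C4 and S7, with the methylene carbon bridging C8 and C4. At the transition state of each path the reacting atoms form a ring of six atoms.

How far along its path does each transition state stand? Bonds and charges need a convention here: the charges are IAO charges and the bond orders are of Wiberg's kind, in the IAO basis, at B3LYP-D3(BJ)/def2-SVP. For the two saddle points, the transition state is early in both paths.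

What barrier does each path have, and what separates the two? What follows is electronic energy at ωB97M-V/def2-TZVP on geometries from B3LYP-D3(BJ)/def2-SVP in the gas phase wherever nothing else is named, with each barrier counted from the separated molecules. Setting the two saddle points against the common zero of the separated pair, going from the exo path to the endo path lowers the barrier in electronic energy above the separated molecules at ωB97M-V/def2-TZVP//B3LYP-D3(BJ)/def2-SVP in the gas phase by 1.1 kcal/mol, from 6.5 kcal/mol to 5.4 kcal/mol. With both barriers in the text, the endo path is favoured over the exo path, of the paths computed.

Do the two products, with their drawings that part at C1, stand apart in energy as well? The reaction energy in electronic energy between the separate, relaxed molecules of the two sides at ωB97M-V/def2-TZVP//B3LYP-D3(BJ)/def2-SVP in the gas phase on the exo path, -32.6 kcal/mol, and that on the endo path, -32.8 kcal/mol, are about the same.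

Where might the two transition states part, then? The natural place to look is the pair of new bonds, C8-C1 and C4-S7, and the four atoms at their ends. Do the distances or the charges there set one path apart from the other? The two paths are about the same in the C8-C1 distance, the C4-S7 distance, the charge on C8, the charge on C4, the charge on C1 and the charge on S7, all at the transition state.

One question remains open. How do the two barriers look at the level that supplied the geometries? The endo path has a barrier of -0.1 kcal/mol in electronic energy above the separated molecules at B3LYP-D3(BJ)/def2-SVP in the gas phase on the endo path. The exo path has a barrier of 0.9 kcal/mol in electronic energy above the separated molecules at B3LYP-D3(BJ)/def2-SVP in the gas phase on the exo path.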